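Look at the groups around the reacting atoms in the reaction as drawn: `C[CH2:3][NH:8][CH2:7][CH:4](C)O>>C/[CH:3]=[NH+:8]/[CH2-:7].C[CH2:4]O`. The reactant `C[CH2:3][NH:8][CH2:7][CH:4](C)O` is a secondary amine that also carries an alcohol group. N8 bears one hydrogen and two carbon neighbours, C3 and C7. C3 is the methylene carbon of an ethyl group, so it bears a methyl group and two hydrogens, and one of those hydrogens is H3. C7 is a plain methylene carbon joined to N8 and to C4. C4 bears a methyl group, a hydroxyl group and one hydrogen. A class means here the same pattern of bonds that form, break or change their order, between the same elements; its members are steps of two public data sets, computed anew.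

Which bonds change, then? You can read three of them straight off the labels. C3-H3 breaks, C4-H3 forms, and C4-C7 breaks in the same step. So H3 passes from C3 to C4, and the carbon skeleton is cut between C4 and C7. What shape do the reacting atoms take at the saddle point? C3, H3, C4, C7 and N8 form a ring of five atoms there.

And what do you get out? Two molecules. One is `C[CH2:4]O`, ethanol, where C4 bears the former H3 in place of C7, beside its methyl and hydroxyl groups. The other is `[CH2-:7]/[NH+:8]=[CH:3]/C`, where C3-N8 rises to a double bond. In it, C3 bears its methyl group and one hydrogen, N8 bears its hydrogen and a formal positive charge, and C7 is a methylene end with a formal negative charge.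

Both barriers are electronic energies in the gas phase, counted from the minimum at the reactant end of the path, on geometries from B3LYP-D3(BJ)/def2-SVP. 79.1 kcal/mol at B3LYP/def2-SVP, 78.6 kcal/mol at B3LYP-D3(BJ)/def2-SVP: this step's barrier moves by -0.5 kcal/mol between the two. That move has a median of -0.2 kcal/mol in its class (79 steps computed alike) and runs from -0.6 kcal/mol to +0.7 kcal/mol in eight of ten: this step lies inside that span. The class's median move, -0.2 kcal/mol, is small: what counts on a next step of this class computed alike is the allowance: the barrier at B3LYP/def2-SVP with the median added came within 0.9 kcal/mol of the barrier at B3LYP-D3(BJ)/def2-SVP in eight of ten or more of these steps. This step's own sum, 78.9 kcal/mol, misses its barrier at B3LYP-D3(BJ)/def2-SVP by 0.3 kcal/mol: within the allowance; taken as it is, the barrier at B3LYP/def2-SVP misses that at B3LYP-D3(BJ)/def2-SVP by 0.5 kcal/mol; this step is itself among the 79 steps counted. B3LYP-D3(BJ)/def2-SVP puts this step's barrier too low: on the same geometries ωB97M-V/def2-TZVP gives 86.7 kcal/mol.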